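`C/[N+:8]([O-:9])=[CH:5]/c1ccccc1Cl.C[C:1]#[C:3]C(F)(F)F`

Bonds to make: C5-C3 and O9-C1, both drawn in `C/[N+:8]([O-:9])=[CH:5]/c1ccccc1Cl.C[C:1]#[C:3]C(F)(F)F>>C[N:8]1[O:9][C:1](C)=[C:3](C(F)(F)F)[C@@H:5]1c1ccccc1Cl`. C5 and O9 are the two ends of the three-atom stretch C5-N8-O9 in `C/[N+:8]([O-:9])=[CH:5]/c1ccccc1Cl`, and C3 and C1 are the two carbons of the triple bond in `C[C:1]#[C:3]C(F)(F)F`. Nothing is drawn as breaking outright: C5-N8 drops to a single bond, and the triple bond C3-C1 ends up as a double bond. The product `C[C:1]1=[C:3](C(F)(F)F)[C@H:5](c2ccccc2Cl)[N:8](C)[O:9]1` has a five-membered ring running N8, O9, C1, C3, C5, with the methyl group on N8, the chlorinated aryl ring on C5 and a methyl group on C1.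

One change separates the two reactions: the group on C3. One member carries trifluoromethyl there, in `C[C:1]#[C:3]C(F)(F)F`, and the other carries methylthio, in `C[C:1]#[C:3]SC`, which ends as `CS[C:3]1=[C:1](C)[O:9][N:8](C)[C@@H:5]1c1ccccc1Cl`. The change sits directly on an atom that gains a bond: C3, the alkyne end of C5-C3. C1, the carbon end of O9-C1, is its neighbour across the triple bond.

How high is the barrier with each group? Ground rules for the energies: unless something else is named, barriers are counted from the separated molecules and given in electronic energy, in the gas phase, at ωB97M-V/def2-TZVP//B3LYP-D3(BJ)/def2-SVP. Between the two groups, going from the trifluoromethyl member to the methylthio member raises the barrier in electronic energy above the separated molecules at ωB97M-V/def2-TZVP//B3LYP-D3(BJ)/def2-SVP in the gas phase by 2.9 kcal/mol, from 10.0 kcal/mol to 12.9 kcal/mol.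

Now the transition state of each member, where the reacting atoms form a ring of five. For progress and charges, by bond order is meant the Wiberg bond order in the IAO basis, by charge the IAO charge, at B3LYP-D3(BJ)/def2-SVP. Which of the two new bonds has come further in each member, the one on the changed carbon or the one on its neighbour? At the transition state of the trifluoromethyl member, O9-C1 and C5-C3 are about equally far along, and O9-C1 and C5-C3 are about equally far along at the transition state of the methylthio member. Along the path, the transition state is early in both members. Side by side, the two members are about the same in the mean share of their change in bond order that the two forming bonds have made, the charge on C5, the charge on O9 and the synchronicity, all at the transition state.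

Where does the step end? The reaction energy in electronic energy between the separate, relaxed molecules of the two sides at ωB97M-V/def2-TZVP//B3LYP-D3(BJ)/def2-SVP in the gas phase for the trifluoromethyl member, -53.9 kcal/mol, is lower than that for the methylthio member, -50.0 kcal/mol. A second look at the barriers, with the geometry's own energies: the barrier in electronic energy above the separated molecules at B3LYP-D3(BJ)/def2-SVP in the gas phase for the trifluoromethyl member, 5.8 kcal/mol, is lower than that for the methylthio member, 8.5 kcal/mol.

Now the two carbons of the old triple bond, starting with the one that holds the varied group: the charge on C3 at the transition state of the trifluoromethyl member, -0.20 e, is more positive than that at the transition state of the methylthio member, -0.29 e. Then its neighbour, the carbon with the methyl group: the charge on C1 at the transition state of the methylthio member, 0.00 e, is more negative than that at the transition state of the trifluoromethyl member, 0.09 e.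

Which charge goes with the barrier in this pair?

In this pair the lower barrier in electronic energy above the separated molecules at ωB97M-V/def2-TZVP//B3LYP-D3(BJ)/def2-SVP in the gas phase goes with the more positive charge on C1 at the transition state.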